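We have two bonds to deal with in `c1cc([C@@H:9]([CH:6]=[CH2:2])[S:8][C:7]#[N:3])co1>>c1cc(/[CH:9]=[CH:6]\[CH2:2][N:3]=[C:7]=[S:8])co1`: N3-C2 has to form and S8-C9 has to break. On the left, S8 is bonded to C9, the carbon that carries the furan ring and the vinyl group, and S8 is also joined to C7, which is triply bonded to N3. On the right, N3 is bonded to C2, and C7 is doubly bonded to both N3 and S8. Around the chain, C7-S8 rises to a double bond, C9-C6 rises to a double bond, and C6-C2 drops to a single bond. N3-C7 is drawn triple on the left and double on the right. At the transition state the reacting atoms form a ring of six atoms.

The step drawn here, read from left to right, is a [3,3]-sigmatropic rearrangement of an allylic cyanate or thiocyanate to an isocyanate or isothiocyanate.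

So what do we want to ask of this saddle point? How high is it? What happens to that number when we keep the structures and change the method? What does a continuum solvent do to it? And where does the step land?

To talk about energies we need one convention: what follows is electronic energy at ωB97M-V/def2-TZVP on geometries from B3LYP-D3(BJ)/def2-SVP in the gas phase, with each barrier counted from the reactant at its lowest located minimum, wherever nothing else is named. For the climb from `C=C[C@@H](SC#N)c1ccoc1`, the calculation gives a barrier that comes to 25.2 kcal/mol above the reactant at its lowest located minimum, in electronic energy at ωB97M-V/def2-TZVP//B3LYP-D3(BJ)/def2-SVP in the gas phase.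

Now we leave the structures alone and let other methods price them. Side by side, the barrier in electronic energy above the reactant at its lowest located minimum in the gas phase, always with the saddle point and the minima on both sides as optimised at B3LYP-D3(BJ)/def2-SVP, comes to 14.2 kcal/mol at B3LYP-D3(BJ)/def2-SVP, 15.6 kcal/mol at B3LYP/6-31G(d), 15.3 kcal/mol at B3LYP-D3(BJ)/def2-TZVP, 24.0 kcal/mol at ωB97X-D/def2-TZVP and 25.2 kcal/mol at ωB97M-V/def2-TZVP.

We write the differences next to these values, starting from the energy of the optimisation itself. From B3LYP-D3(BJ)/def2-SVP to B3LYP/6-31G(d)//B3LYP-D3(BJ)/def2-SVP the barrier, counted from the reactant at its lowest located minimum, rises by 1.4 kcal/mol; both barriers are in electronic energy in the gas phase. On the next line of the board, from B3LYP-D3(BJ)/def2-SVP to B3LYP-D3(BJ)/def2-TZVP//B3LYP-D3(BJ)/def2-SVP the barrier, counted from the reactant at its lowest located minimum, rises by 1.1 kcal/mol; both barriers are in electronic energy in the gas phase. On the line below it, from B3LYP-D3(BJ)/def2-SVP to ωB97X-D/def2-TZVP//B3LYP-D3(BJ)/def2-SVP the barrier, counted from the reactant at its lowest located minimum, rises by 9.8 kcal/mol; both barriers are in electronic energy in the gas phase.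

Last come the continuum models, taken one at a time. With the opening one, the barrier, counted from the reactant at its lowest located minimum, moves by 0.8 kcal/mol on the way from the gas phase into a conductor-like polarizable continuum model of acetonitrile, at B3LYP-D3(BJ)/def2-SVP, in electronic energy: the two values count as about the same. With the second, the barrier, counted from the reactant at its lowest located minimum, falls by 2.2 kcal/mol on the way from the gas phase into the SMD (solvation model based on density) continuum model of acetonitrile, at B3LYP-D3(BJ)/def2-SVP, in electronic energy. With the third, the barrier, counted from the reactant at its lowest located minimum, moves by 0.4 kcal/mol on the way from the gas phase into a conductor-like polarizable continuum model of toluene, at B3LYP-D3(BJ)/def2-SVP, in electronic energy: the two values count as about the same. With the fourth, the barrier, counted from the reactant at its lowest located minimum, falls by 1.6 kcal/mol on the way from the gas phase into the SMD (solvation model based on density) continuum model of toluene, at B3LYP-D3(BJ)/def2-SVP, in electronic energy.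

Where does the step lead us?

The calculation shows a reaction energy of -16.0 kcal/mol between the minima at the two ends of the path, in electronic energy at B3LYP-D3(BJ)/def2-SVP in the gas phase. The path has a reaction energy of -7.3 kcal/mol between the minima at the two ends of the path, in electronic energy at ωB97M-V/def2-TZVP//B3LYP-D3(BJ)/def2-SVP in the gas phase.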